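Given only the drawing `C(Oc1ccc(cc1)C#C[C:3]([O-:5])=O)c1cccc(c1)-c1ccccc1.[CH3:9][Br:7]>>[O:5]([C:3](C#Cc1ccc(OCc2cc(ccc2)-c2ccccc2)cc1)=O)[CH3:9].[Br-:7]`, the forecaster thought at once of C9, an unhindered methyl carbon carrying bromide as a good leaving group. It expected both features to keep the barrier down. As drawn, the step is an SN2 attack on an alkyl halide by a carboxylate.

The forecaster reasoned that the carboxylate should be a rather weak nucleophile, because its charge would be shared over two oxygens. It argued that the alkynyl group on C3 should lower the basicity of the oxygen further. On balance the forecaster expected a barrier somewhat above that of a simple halide exchange, and it expected that barrier to stand slightly above that of an ordinary alkyl carboxylate. The forecaster reasoned that a strong new carbon-oxygen bond should make the step exothermic. It expected a somewhat early transition state on those grounds, but it thought the weak nucleophile would keep that state from being very early. The forecaster expected C9-Br7 to stand stretched beyond its length in the reactant. It expected O5-C9 to remain much longer than in the product, because oxygen bonding should be partial at that stage.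

The calculation can now be set beside this reasoning, beginning with the barrier. Both geometries and energies were produced by OrbMol v2 (a neural network potential). Gas-phase electronic energy is meant, measured from the complex of both partners, except where stated. For this step the calculation arrives at a barrier of 11.0 kcal/mol. The blind guess of 14.0 kcal/mol for the barrier proved 3.0 kcal/mol too high. The barrier belongs to a single initial conformer.

The geometry comes next, and two drawn changes concern it. In the reactants C9 is bonded to Br7, and O5 is a carboxylate oxygen on C3. In the products O5 is bonded to both C3 and C9, and Br7 stands alone as the bromide ion. Take the bond that breaks, C9-Br7. The optimised structures show C9-Br7 of length 1.97 Å at the path's start and C9-Br7 at 2.36 Å in the transition state. The forecast of 2.29 Å for C9-Br7 turned out 0.07 Å too short.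

A second measure is available for the saddle point: GFN2-xTB provided charges and Wiberg bond orders. That measure gives C9-Br7 with a bond order of 0.59 at the transition state, and beside it stands O5-C9 with a bond order of 0.32. Within the carboxyl group, the computation finds C3-O5 with a bond order of 1.37.

The bond that forms remains to be taken up. O5 and C9 share no bond in the reactants and are bonded in the product. Computed geometries give O5-C9 at 1.45 Å at the product end and O5-C9 at 2.04 Å in the transition state. The guess of 2.05 Å for O5-C9 proved 0.01 Å too long. The potential imitates ωB97M-V/def2-TZVPD.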